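`CS[C:9]([O:5][CH2:3][CH3:7])=[S:2]`

Which bonds have to be made and broken at H7-S2, H7-C7 and C3-O5 in `CS[C:9]([O:5][CH2:3][CH3:7])=[S:2]>>[CH2:7]=[CH2:3].CS[C:9](=[O:5])[SH:2]`, and which molecules stand on each side? As drawn, from left to right, this step is a Chugaev elimination. H7-S2 forms as a new bond, while H7-C7 and C3-O5 break, and H7 passes from C7 to S2. C7-C3 rises to a double bond, O5-C9 rises to a double bond, and C9-S2 drops to a single bond. The reactant is a xanthate ester: C9 bears S2 as thione sulfur, O5 as the oxygen of an ethyl group, and a methylthio group. In that ethyl group, C3 is the methylene carbon bound to O5, and C7 is the methyl carbon that carries H7 and two other hydrogens. Two molecules stand on the product side. One is ethene, made up of the methylene ends C3 and C7. The other is a dithiocarbonate: C9 bears O5 as carbonyl oxygen, S2 as a thiol sulfur holding the former H7, and the methylthio group. Each reaction energy is taken between the separate, relaxed molecules of the two sides; both levels are run on one set of geometries, from B3LYP-D3(BJ)/def2-SVP; the comparison is of electronic energies in the gas phase. The reaction energy of this step is 13.2 kcal/mol at B3LYP/def2-SVP, 17.4 kcal/mol at B3LYP-D3(BJ)/def2-SVP: the reaction energy shifts by +4.2 kcal/mol. Within the class, over 148 counted steps, the shift has its median at +7.6 kcal/mol; +5.4 kcal/mol to +10.0 kcal/mol holds eight of ten; this step, not one of those counted, lies under that span. With a further step of this class in hand, the class's rule gives its reaction energy at B3LYP-D3(BJ)/def2-SVP as the one at B3LYP/def2-SVP plus 7.6 kcal/mol, give or take 2.4 kcal/mol, as far as that span reaches from the median; that margin is on the change of level alone. Worked on this step, 13.2 kcal/mol plus 7.6 kcal/mol makes 20.8 kcal/mol; the calculation at B3LYP-D3(BJ)/def2-SVP has 17.4 kcal/mol, a gap of 3.4 kcal/mol, outside the margin.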